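`C[C:6]1=[C:5](C)[C@H:4](OC(F)(F)F)[C:8]1=O`

The starting ketone is a four-membered ring, and everything of interest sits on that ring. C4 carries a hydrogen and the trifluoromethoxy group, and it is bonded to the carbonyl carbon C8. C5 and C6 each carry a methyl group and share the ring double bond. Drawn out, the step is `C[C:6]1=[C:5](C)[C@H:4](OC(F)(F)F)[C:8]1=O>>C[C:6](/[C:5](C)=[CH:4]\OC(F)(F)F)=[C:8]=O`. As drawn, from left to right, this step is an electrocyclic ring opening of a cyclobutenone to a vinylketene. C8-C4 breaks, C5-C4 rises to a double bond, C8-C6 rises to a double bond and C6-C5 drops to a single bond.

What should that cost? The forecaster reasoned that opening the ring would pay back energy. The forecaster argued that the step would also give up the conjugation between the carbonyl and the ring alkene. It thought that trading an alkene with four substituents for one with three plus a ketene would add to the bill. The forecaster assumed that the two methyl groups would favour the reactant alkene slightly over the product. The forecaster judged that the oxygen of the trifluoromethoxy group would have to turn inward toward C6 to reach the drawn product. That sense of turning was expected to be the unfavourable one, because the oxygen lone pair would repel the developing ketene orbitals. The same turn was expected to bring the group close to the methyl on C6. The forecaster expected a barrier above that of a parent cyclobutenone opening, and it expected a product lying above the reactant.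

Now for real figures. For everything below, the level is ωB97M-V/def2-TZVP//B3LYP-D3(BJ)/def2-SVP in the gas phase and the energies are given in electronic energy, unless something else is named; a barrier is counted from the reactant at its lowest located minimum. The calculation gives the opening a barrier in electronic energy above the reactant at its lowest located minimum at ωB97M-V/def2-TZVP//B3LYP-D3(BJ)/def2-SVP in the gas phase that comes to 37.8 kcal/mol. For the climb itself, the blind forecast of 34.0 kcal/mol for the barrier in electronic energy above the reactant at its lowest located minimum at ωB97M-V/def2-TZVP//B3LYP-D3(BJ)/def2-SVP in the gas phase lies 3.8 kcal/mol under the calculated value.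

The path has a starting point of its own too, and that count yields a barrier in electronic energy above the minimum at the reactant end of the path at ωB97M-V/def2-TZVP//B3LYP-D3(BJ)/def2-SVP in the gas phase that comes to 37.8 kcal/mol.

Next comes the choice of method, with the geometries left alone: the barrier in electronic energy above the reactant at its lowest located minimum in the gas phase, always with the saddle point and the minima on both sides as optimised at B3LYP-D3(BJ)/def2-SVP, comes to 35.1 kcal/mol at B3LYP-D3(BJ)/def2-SVP, 38.4 kcal/mol at PBE0-D3(BJ)/def2-SVP, 37.2 kcal/mol at PBE0-D3(BJ)/def2-TZVP, 39.0 kcal/mol at ωB97X-D/def2-TZVP and 37.8 kcal/mol at ωB97M-V/def2-TZVP. Three of these results can also be read as shifts from the level that made the geometries. Set against B3LYP-D3(BJ)/def2-SVP, PBE0-D3(BJ)/def2-SVP//B3LYP-D3(BJ)/def2-SVP raises the barrier, counted from the reactant at its lowest located minimum, by 3.3 kcal/mol, both in electronic energy in the gas phase. Next, set against B3LYP-D3(BJ)/def2-SVP, PBE0-D3(BJ)/def2-TZVP//B3LYP-D3(BJ)/def2-SVP raises the barrier, counted from the reactant at its lowest located minimum, by 2.2 kcal/mol, both in electronic energy in the gas phase. And finally, set against B3LYP-D3(BJ)/def2-SVP, ωB97X-D/def2-TZVP//B3LYP-D3(BJ)/def2-SVP raises the barrier, counted from the reactant at its lowest located minimum, by 3.9 kcal/mol, both in electronic energy in the gas phase.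

Where does the step lead? The path ends with a reaction energy of 5.8 kcal/mol in electronic energy between the minima at the two ends of the path at ωB97M-V/def2-TZVP//B3LYP-D3(BJ)/def2-SVP in the gas phase. The geometry's own level gives a reaction energy of 3.2 kcal/mol in electronic energy between the minima at the two ends of the path at B3LYP-D3(BJ)/def2-SVP in the gas phase. The calculation also reports a reaction energy of 5.9 kcal/mol in electronic energy between the separate, relaxed molecules of the two sides at ωB97M-V/def2-TZVP//B3LYP-D3(BJ)/def2-SVP in the gas phase. The blind forecast of 6.0 kcal/mol for the reaction energy in electronic energy between the separate, relaxed molecules of the two sides at ωB97M-V/def2-TZVP//B3LYP-D3(BJ)/def2-SVP in the gas phase lies 0.1 kcal/mol over the calculated value and counts as a hit.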